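`CC[C:3]#[N+:6][N-:7]c1ccccc1.C[C:9]#[CH:2]>>CC[c:3]1[n:6][n:7](-c2ccccc2)[cH:2][c:9]1C`

`CC[C:3]#[N+:6][N-:7]c1ccccc1.CS[C:9]#[CH:2]>>CC[c:3]1[n:6][n:7](-c2ccccc2)[cH:2][c:9]1SC`

The two reactions shown share their class: either one, taken from left to right as drawn, is a 1,3-dipolar cycloaddition of a nitrile imine to an alkyne.

The methyl member and the methylthio member have the same left-hand partner, the nitrile imine `CC[C:3]#[N+:6][N-:7]c1ccccc1`, which carries an ethyl group on C3 and a phenyl group on N7, and in which N6 bears a formal positive charge and N7 a formal negative charge. The second molecule on the left-hand side is a terminal alkyne whose C2 carries hydrogen: `C[C:9]#[CH:2]` in the methyl member, `CS[C:9]#[CH:2]` in the methylthio member. Each right-hand side is one molecule, `CC[c:3]1[n:6][n:7](-c2ccccc2)[cH:2][c:9]1C` for the methyl member and `CC[c:3]1[n:6][n:7](-c2ccccc2)[cH:2][c:9]1SC` for the methylthio member, with a five-membered ring of C3, N6, N7, C2 and C9 and with no formal charges. In both reactions two new bonds stand on the right-hand side that the left-hand side lacks: C3-C9 and N7-C2. No bond is gone between any two atoms, yet the triple bonds C3-N6 and C9-C2 of the left-hand side are gone as triple bonds; on the right-hand side both are bonds of the ring. The one group that is changed is the substituent on C9: a methyl group in the methyl member, a methylthio group, joined through its sulfur, in the methylthio member. On the left-hand side it sits on an alkyne carbon, on C9 itself, one of the atoms whose bonds change. On the right-hand side it sits on the same atom, now a ring carbon flanked by C3 and C2.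

Neither the level nor the medium changes: each number is a reaction energy at B3LYP-D3(BJ)/def2-SVP in the gas phase; the structures of reactants and products were optimised once, at B3LYP-D3(BJ)/def2-SVP, and their harmonic frequencies come from that level too; right-hand side less left-hand side, taken between the separate, relaxed molecules of the two sides: that is either member's reaction energy; two reaction energies within 1.0 kcal/mol of each other are too close to call; otherwise the more negative one is named as the lower; free energy is meant at 298.15 K, with each molecule as an ideal gas at 1 atm; a product that is one molecule has less free motion than the two reactants had, and only the free energy counts that loss of entropy.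

In electronic energy the methyl member shows a reaction energy of -104.6 kcal/mol, the methylthio member one of -107.1 kcal/mol: a difference of 2.5 kcal/mol, and the methylthio member lies lower.

The methyl member's reaction energy in free energy amounts to -86.3 kcal/mol, the methylthio member's to -87.8 kcal/mol: the methylthio member is lower in reaction energy by 1.5 kcal/mol.

The difference, the methylthio member's reaction energy less the methyl member's, is what a formal exchange would cost or give: the methylthio member's reaction forwards together with the methyl member's backwards.

On going from electronic energy to free energy the reaction energy of the methyl member shifts by +18.3 kcal/mol, the one of the methylthio member by +19.3 kcal/mol; the difference was -2.5 kcal/mol and becomes -1.5 kcal/mol: a change of 1.0 kcal/mol.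

From 136 reactions of this class 114 pairs were formed and counted: one reaction energy shifts by 19.5 kcal/mol and a pair's difference by 0.4 kcal/mol (median sizes); in eight pairs out of ten the difference changes by 1.0 kcal/mol at most; for the 87 pairs that can be ranked in electronic energy, the ranking in free energy is the same in 83, reversed in 1 and too close to call in 3; that count includes this pair.

In the case of one more pair from this class, the difference in free energy can be put equal to the one in electronic energy, a rule that is off by 1.0 kcal/mol or less eight times out of ten; of the 87 ranked pairs the ranking survives in 83; the 0.4 kcal/mol of a difference compares with 19.5 kcal/mol for a reaction energy on its own: at least double; what is measured is the change of the kind of energy, not the error of the harmonic treatment.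

Held against that rule, this pair's difference changes by 1.0 kcal/mol, within the rule's 1.0 kcal/mol; and the methylthio member keeps the lower reaction energy from electronic energy to free energy.

How often such an estimate holds was counted on some computed cases of the class; for further cases it may hold less often.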